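In `C=[CH:1][O:8]/[C:3](N)=[CH:4]/C>>C=[CH:1][CH:4](C)[C:3](N)=[O:8]` the bond to make is C1-C4 and the bond to break is C1-O8. The steps classed with this one are steps that start from one molecule, taken from a public data set and computed anew; they share one pattern of bonds with it: a carbon-carbon bond forms, a carbon-oxygen bond breaks, a carbon-oxygen single bond becomes a double bond and a carbon-carbon double bond becomes a single bond. In the steps of one class the same bonds change and the same ones share an atom; the members have at most 10 non-hydrogen atoms.

What is the starting molecule? It is an open-chain ether with O8 as its bridge. On one side of O8 stands a vinyl group: C1 carries one hydrogen and is double-bonded to a methylene end. On the other side stands C3, which carries an amino group and is double-bonded to C4. C4 carries one hydrogen and a methyl group. The drawing places O8 and the methyl group on opposite sides of the C3-C4 double bond. Neither molecule of the step holds a ring as drawn.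

Which other bonds change? C3-O8 rises to a double bond and C3-C4 drops to a single bond.

What shape do the reacting atoms take on the way? At the saddle point C1, O8, C3 and C4 form a ring of four atoms.

What is new in the product? It is a primary amide: C3 is now the carbonyl carbon, bearing O8 and the amino group. C4 is a new stereocentre, bearing hydrogen, methyl, the vinyl group through C1, and C3; the drawing gives it no configuration.

Barriers from the minimum at the reactant end of the path, in electronic energy, in the gas phase, on geometries optimised at B3LYP-D3(BJ)/def2-SVP. Between B3LYP/def2-SVP and B3LYP-D3(BJ)/def2-SVP this step's barrier moves by -0.4 kcal/mol: from 53.3 kcal/mol to 52.9 kcal/mol. Over 82 steps of the class, computed alike, that change has a median of -0.6 kcal/mol; its middle eight tenths run from -1.8 kcal/mol to -0.1 kcal/mol: this step lies inside that span. The class's median move, -0.6 kcal/mol, is smaller than the allowance, so it is the allowance that counts; for a next step computed alike expect the barrier at B3LYP-D3(BJ)/def2-SVP within 1.2 kcal/mol of its barrier at B3LYP/def2-SVP plus the class's median: it held in eight of ten or more of these steps. Two distances for this step: 0.4 kcal/mol between its barriers at B3LYP/def2-SVP and at B3LYP-D3(BJ)/def2-SVP as they stand, 0.2 kcal/mol once the median is added (52.7 kcal/mol): the latter is within the allowance. The 82 steps counted include this step.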